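At the reactant end of the path stands a single bicyclic molecule, which the drawing takes apart into two: `O=[C:9]1[C@H:5]2[CH:3]=[CH:4][C@@:2](C(F)(F)F)([O:10]1)[C:7](C(F)(F)F)=[CH:8]2>>O=[C:9]=[O:10].FC(F)(F)[c:2]1[cH:4][cH:3][cH:5][cH:8][c:7]1C(F)(F)F`. As drawn, from left to right, this step is a retro-Diels-Alder loss of carbon dioxide from the bicyclic adduct of a 2-pyrone and an alkyne.

The two bridgehead atoms of the reactant are C2 and C5. Three bridges of two atoms each link them. One runs through C4 and C3, which share a double bond, with C4 bonded to C2 and C3 to C5. One runs through C7 and C8, which also share a double bond, with C7 bonded to C2 and C8 to C5. The third runs through O10 and C9. C9 is bonded to C5, to O10 and to the carbonyl oxygen, and this third bridge is an ester group. C2 bears O10 and a trifluoromethyl group, C7 bears the other trifluoromethyl group, and C5 and C8 each carry a hydrogen.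

The drawing breaks two bonds, C5-C9 and C2-O10, and these tie the third bridge to the bridgeheads. C9 and O10 leave as carbon dioxide, in which O10-C9 rises to a double bond. The remaining carbons make up a six-membered ring. In that product, C2 and C7 are the neighbouring carbons that hold the trifluoromethyl groups, and C3, C4, C5 and C8 each carry a hydrogen.

The level is B3LYP-D3(BJ)/def2-SVP in the gas phase and the energies are given in electronic energy, unless something else is named; a barrier is counted from the minimum at the reactant end of the path. The bond orders are of Wiberg's kind, in the IAO basis. The path runs in one stage. On the way up, the atoms to look at are C9 on C5 and O10 on C2: 24% into the stretch of the path in which the bonds change, the electronic energy at B3LYP-D3(BJ)/def2-SVP in the gas phase stands at 13.6 kcal/mol above the minimum at the reactant end of the path; C5-C9 is 1.68 Å long (bond order 0.75), C2-O10 is 1.79 Å long (0.62).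

Where does the transition state lie? The transition state lies at 36% of the stretch of the path in which the bonds change.

How far have C5-C9 and C2-O10 changed there? The two breaking bonds have made 40% of their change in bond order at the transition state, on average: by that measure (under 40% early, over 60% late) it is central; where it lies on the way, in per cent of the stretch, is another measure.

How high does the transition state stand? The calculation gives the step a barrier of 15.7 kcal/mol in electronic energy above the minimum at the reactant end of the path at B3LYP-D3(BJ)/def2-SVP in the gas phase. Beside it stands a barrier of 20.9 kcal/mol in electronic energy above the minimum at the reactant end of the path at ωB97M-V/def2-TZVP//B3LYP-D3(BJ)/def2-SVP in the gas phase.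

Where do C5-C9 and C2-O10 stand on the other side of the transition state? 48% into the stretch of the path in which the bonds change, the electronic energy at B3LYP-D3(BJ)/def2-SVP in the gas phase stands at 13.2 kcal/mol above the minimum at the reactant end of the path; C5-C9 is 1.89 Å long (bond order 0.46), C2-O10 is 1.99 Å long (0.29). At 48% of that stretch the path is not yet at its end: the energy there lies 68.3 kcal/mol above the minimum at the product end of the path. For the whole step the calculation finds a -55.1 kcal/mol reaction energy in electronic energy between the minima at the two ends of the path at B3LYP-D3(BJ)/def2-SVP in the gas phase.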